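Start with what the drawings give you. The diene `Cl[C:8]1=[CH:6][CH:3]=[CH:1]C1` carries chlorine on C8, one end of its four-carbon unit, and C1 is the other end. Its partner is `[CH2:9]=[CH:2]C(=O)C(F)(F)F` in the trifluoroacetyl member and `[CH2:9]=[CH:2]C=O` in the formyl member. In both partners C2 is the alkene carbon that bears the carbonyl group, and C9 is the methylene end. Two bonds form: C8-C2 and C1-C9. What has been changed? Only the group on C2, and C2 is itself an atom that takes a new bond.

What should such a group do? The forecaster reasoned that the trifluoromethyl group would make the carbonyl a stronger acceptor than the aldehyde hydrogen does. It reasoned that the empty orbital of the alkene partner should then lie lower and that the orbital gap with the diene should narrow. The forecaster thought the larger group should bring some cost, but it judged that the electronic gain would outweigh that. The forecaster expected the trifluoroacetyl member to have the lower barrier, and it guessed a size for the gap between the two.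

The level is ωB97M-V/def2-TZVP//B3LYP-D3(BJ)/def2-SVP in the gas phase and the energies are given in electronic energy, unless something else is named; a barrier is counted from the separated molecules. The blind forecast that the trifluoroacetyl member would have the lower barrier holds: the barrier in electronic energy above the separated molecules at ωB97M-V/def2-TZVP//B3LYP-D3(BJ)/def2-SVP in the gas phase for the formyl member, 12.2 kcal/mol, is higher than that for the trifluoroacetyl member, 7.7 kcal/mol. On the size of that gap, the blind forecast of 3.0 kcal/mol for the gap by which the trifluoroacetyl member would lie below the other, both barriers taken in electronic energy above the separated molecules at ωB97M-V/def2-TZVP//B3LYP-D3(BJ)/def2-SVP in the gas phase, came out 1.5 kcal/mol too small, which counts as a hit. In the calculation, the barrier in electronic energy above the separated molecules at ωB97M-V/def2-TZVP//B3LYP-D3(BJ)/def2-SVP in the gas phase of the trifluoroacetyl member lies 4.5 kcal/mol below that of the formyl member.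

Now look inside each transition state. The changed group stands on C2. The bond to ask about next is C8-C2. The bond orders are of Wiberg's kind, in the IAO basis, at B3LYP-D3(BJ)/def2-SVP. How long is it, and how far has it come? In the optimised structures you find that C8-C2 at the transition state of the trifluoroacetyl member, 2.76 Å, is longer than that bond at the transition state of the formyl member, 2.58 Å, and that the share of its change in bond order that C8-C2 has made at the transition state of the formyl member, 20%, is larger than that at the transition state of the trifluoroacetyl member, 13%.

And the bond at the other end, where the methylene carbon C9 meets C1? The two members are about the same in the C1-C9 distance and the share of its change in bond order that C1-C9 has made, all at the transition state. Set the two new bonds of one member side by side: at the transition state of the formyl member, C8-C2 is less advanced than C1-C9, and at the transition state of the trifluoroacetyl member, C1-C9 is further along than C8-C2. What about the place on the path? The transition state is early in both members. Where does the step end? The reaction energy in electronic energy between the separate, relaxed molecules of the two sides at ωB97M-V/def2-TZVP//B3LYP-D3(BJ)/def2-SVP in the gas phase for the formyl member, -30.3 kcal/mol, and that for the trifluoroacetyl member, -30.1 kcal/mol, are about the same.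

Does the C8-C2 distance at the transition state go along with the barrier here?

In this pair the lower barrier in electronic energy above the separated molecules at ωB97M-V/def2-TZVP//B3LYP-D3(BJ)/def2-SVP in the gas phase goes with the longer C8-C2 distance at the transition state.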